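`Clc1ccc([N:4]=[N+:8]=[N-:7])cc1.NC(=O)[CH:3]=[CH2:6]>>NC(=O)[C@H:3]1[N:7]=[N:8][N:4](c2ccc(Cl)cc2)[CH2:6]1`

`C[N:4]=[N+:8]=[N-:7].NC(=O)[CH:3]=[CH2:6]>>C[N:4]1[N:8]=[N:7][C@H:3](C(N)=O)[CH2:6]1`

The two reactions drawn here belong to one class: read from left to right, each is a 1,3-dipolar cycloaddition of an azide to an alkene.

The 4-chlorophenyl member and the methyl member share the same alkene: acrylamide, a vinyl group carrying a primary amide. C3 is the alkene carbon that holds the carbonyl group of the amide, and C6 is the methylene end. The azide chain also stays the same: N4 carries the substituent, N8 is the central nitrogen with the formal plus charge, and N7 is the terminal nitrogen with the formal minus charge. In both members, two new bonds are drawn: N4-C6 forms and N7-C3 forms. The substituted end of the azide joins the methylene end of the alkene, and the terminal nitrogen joins the carbon that bears the amide. C6-C3 drops to a single bond, and so does N4-N8. No bond breaks outright, and the three nitrogens stay linked in a row. The one group that differs sits on N4. In the 4-chlorophenyl member it is a benzene ring with chlorine at the position opposite N4, and in the methyl member it is a methyl group. Either way, the group stands directly on an atom that gains a bond. Each product is a five-membered triazoline ring running N4, N8, N7, C3, C6 and back to N4, with a double bond between N8 and N7, the amide on C3 and the varied group on N4.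

Which barrier is the lower is said only for gaps over 1.0 kcal/mol; each structure is the one optimised at B3LYP-D3(BJ)/def2-SVP, whatever the level of its energy; both members' barriers are counted from the separated molecules; every barrier below is an electronic energy in the gas phase. At B3LYP-D3(BJ)/def2-SVP the calculation gives 10.1 kcal/mol for the 4-chlorophenyl member and 9.0 kcal/mol for the methyl member: the methyl member has the lower barrier, by 1.1 kcal/mol. The barriers at ωB97M-V/def2-TZVP are 16.0 kcal/mol for the 4-chlorophenyl member and 14.2 kcal/mol for the methyl member: the methyl member has the lower barrier, by 1.8 kcal/mol. With the change of level the 4-chlorophenyl member's barrier moves by +5.9 kcal/mol and the methyl member's by +5.2 kcal/mol; the gap, the methyl member's barrier less the 4-chlorophenyl member's, goes from -1.1 kcal/mol to -1.8 kcal/mol: a move of 0.7 kcal/mol. With 490 pairs of 505 reactions of this class counted, 6.2 kcal/mol is the median size of a barrier's move and 0.4 kcal/mol that of a gap's; eight of ten gaps move by 0.8 kcal/mol or less; the order that is called at B3LYP-D3(BJ)/def2-SVP, in 278 pairs, stands at ωB97M-V/def2-TZVP in 240, is turned round in none and is too close to call in 38; this pair is among those counted. Turning to a further pair of the class, the gap at ωB97M-V/def2-TZVP is usually found within 0.8 kcal/mol of the gap at B3LYP-D3(BJ)/def2-SVP; a barrier by itself moves by 6.2 kcal/mol in the median, at least twice as far as a gap (0.4 kcal/mol); the 0.8 kcal/mol comes from the spread of the gaps' moves and says nothing of the error of either level. For this pair the gap's move is 0.7 kcal/mol: within the 0.8 kcal/mol that covers eight cases of ten; the methyl member has the lower barrier at B3LYP-D3(BJ)/def2-SVP and at ωB97M-V/def2-TZVP alike: the order holds.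

How often such an estimate holds was counted on some computed cases of the class; for further cases it may hold less often.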